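At the reactant end of the path stand two partners. One is `FC(F)[C:8]#[N+:5][S-:7]`: a chain of C8, N5 and S7, with a difluoromethyl group on C8, a triple bond from C8 to N5, a formal positive charge on N5 and a formal negative charge on S7. The other is `C1CC[C:1](=[O:4])C1`: a ring of five carbons, of which C1 carries O4 through a double bond. The step as drawn is `FC(F)[C:8]#[N+:5][S-:7].C1CC[C:1](=[O:4])C1>>FC(F)[C:8]1=[N:5][S:7][O:4][C:1]12CCCC2`.

As drawn, from left to right, this step is a 1,3-dipolar cycloaddition of a nitrile sulfide to a carbonyl group. This way round is computed here as a rival to the other one; whether partners of these two kinds take it in an experiment is not said here.

Reading the two sides against each other gives the bookkeeping. Two bonds form: C8-C1 links the nitrile carbon to the carbonyl carbon, and S7-O4 links sulfur to the carbonyl oxygen. The carbon-oxygen bond C1-O4 drops to a single bond. The link C8-N5 is drawn triple on the left and double on the right. Nitrogen keeps its bond to sulfur, and the formal charges on N5 and S7 are gone on the right. The right-hand side holds a new five-membered ring. Its atoms, in turn, are C8, N5, S7, O4 and C1. The atom C1 is shared with the old ring of five carbons, so the drawn product is a spiro compound, and the difluoromethyl group stays on C8, outside the new ring.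

What the structures leave open is the energy of this change and the course of its path. Unless something else is named, an energy here is an electronic energy at B3LYP-D3(BJ)/def2-SVP in the gas phase, and a barrier is counted from the complex of the two partners. Bond orders are Wiberg bond orders in the IAO basis.

Where on the stretch of changing bonds does the transition state stand? The transition state comes at 44% of the stretch of the path in which the bonds change. At that point the pairs to read are C8 with C1 and S7 with O4. 44% into the stretch of the path in which the bonds change, the electronic energy at B3LYP-D3(BJ)/def2-SVP in the gas phase stands at 29.1 kcal/mol above the complex of the two partners; C8-C1 is 2.00 Å long (bond order 0.43), S7-O4 is 2.44 Å long (0.27).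

How high is that saddle point? The calculation gives a 29.1 kcal/mol barrier in electronic energy above the complex of the two partners at B3LYP-D3(BJ)/def2-SVP in the gas phase. Beside it stands a 30.5 kcal/mol barrier in electronic energy above the complex of the two partners at ωB97M-V/def2-TZVP//B3LYP-D3(BJ)/def2-SVP in the gas phase.

How far has the bond order of the forming bonds moved at the transition state? The two forming bonds have made 38% of their change in bond order at the transition state, on average: by that measure (under 40% early, over 60% late) it is early; where it lies on the way, in per cent of the stretch, is another measure. The path has a single stage.

Toward the close of that stretch, C8-C1 and S7-O4 are again the bonds to read. 96% into the stretch of the path in which the bonds change, the electronic energy at B3LYP-D3(BJ)/def2-SVP in the gas phase stands at 3.6 kcal/mol above the complex of the two partners; C8-C1 is 1.55 Å long (bond order 0.95), S7-O4 is 1.93 Å long (0.77). At 96% of that stretch the path is not yet at its end: the energy there lies 12.2 kcal/mol above the minimum at the product end of the path. The step comes out with a -8.6 kcal/mol reaction energy in electronic energy between the minima at the two ends of the path at B3LYP-D3(BJ)/def2-SVP in the gas phase. B3LYP-D3(BJ)/def2-SVP puts this step's reaction energy too high: on the same geometries ωB97M-V/def2-TZVP gives -21.9 kcal/mol.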